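`COC(=O)[C@@H:3](C)[C:4](=O)[CH:9]=[N+:1]=[N-:5]`

A: One bond forms and two break: C3-C9 forms, C3-C4 breaks, and C9-N1 breaks.

B: Those are the bonds drawn as made or lost. What else changes across the step?

A: C4-C9 rises to a double bond, and N1-N5 ends as the triple bond of `N#N`. The whole step is `COC(=O)[C@@H:3](C)[C:4](=O)[CH:9]=[N+:1]=[N-:5]>>COC(=O)[C@@H:3](C)[CH:9]=[C:4]=O.[N:1]#[N:5]`.

B: Walk me through the atoms of the reactant.

A: In `COC(=O)[C@@H:3](C)[C:4](=O)[CH:9]=[N+:1]=[N-:5]`, C3 carries the methyl group and the ester group and is bonded to the carbonyl carbon C4. C4 is bonded to C9, and C9 carries one hydrogen and the diazo group, with a formal positive charge on N1 and a formal negative charge on N5.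

B: And the product?

A: In `COC(=O)[C@@H:3](C)[CH:9]=[C:4]=O`, C3 is bonded to C9, and C9 is doubly bonded to C4, which keeps its oxygen. The methyl group and the ester group stay on C3. So C3 changes its partner from C4 to C9, and the two nitrogen atoms leave as a separate molecule.

B: Then the open questions are these. Where on the path does the transition state lie? How high is it? And do the three bonds change together, or one after the other?

A: Let us follow the path from the reactant end. The level is B3LYP-D3(BJ)/def2-SVP in the gas phase and the energies are given in electronic energy, unless something else is named; a barrier is counted from the minimum at the reactant end of the path. For the bonds, the bond orders are of Wiberg's kind, in the IAO basis.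

B: Take a point on the climb. Where do C3-C9, C3-C4 and C9-N1 stand there?

A: 24% into the stretch of the path in which the bonds change, the electronic energy at B3LYP-D3(BJ)/def2-SVP in the gas phase stands at 45.8 kcal/mol above the minimum at the reactant end of the path; C3-C9 is 2.39 Å long (bond order 0.09), C3-C4 is 1.61 Å long (0.82), C9-N1 is 2.00 Å long (0.41).

B: Where does the transition state come, and how high does it stand?

A: The transition state comes at 34% of the stretch of the path in which the bonds change. Judged by how far the bond changes have come, the transition state is central. The climb comes out as a barrier of 47.4 kcal/mol in electronic energy above the minimum at the reactant end of the path at B3LYP-D3(BJ)/def2-SVP in the gas phase. Beside it stands a barrier of 37.0 kcal/mol in electronic energy above the minimum at the reactant end of the path at ωB97M-V/def2-TZVP//B3LYP-D3(BJ)/def2-SVP in the gas phase.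

B: At that saddle point, how does C9-N1 compare with the two bonds at C3?

A: C9-N1 is further along than C3-C9 at the transition state, and at the transition state, C3-C4 is less advanced than C9-N1.

B: Past the summit, the atom to watch is C3, bonded to C4 in the reactant and to C9 in the product. What do its two bonds look like there, and what remains of C9-N1?

A: 50% into the stretch of the path in which the bonds change, the electronic energy at B3LYP-D3(BJ)/def2-SVP in the gas phase stands at 42.7 kcal/mol above the minimum at the reactant end of the path; C3-C9 is 2.10 Å long (bond order 0.40), C3-C4 is 1.82 Å long (0.46), C9-N1 is 2.45 Å long (0.06).

B: That leaves the sequence. Do the bonds go through one stage or several, and how does C9-N1 stand against the bonds at C3?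

A: Along the path the bonds change in one stage. Within that stretch, along the path C9-N1 changes before C3-C9, and along the path C9-N1 changes before C3-C4.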